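What has to be made and what has to be broken in `C[Si](C)(C)C[N+:4](=[CH2:3])[CH-:1]/[CH:8]=[CH:6]/C>>C[Si](C)(C)C[N:4]1[CH2:3][C@@H:6](C)[CH:8]=[CH:1]1`? Compare the two sides atom by atom. C3-C6 forms, and it is the one new bond drawn. N4-C3 drops to a single bond. C8-C6 drops to a single bond. C1-C8 rises to a double bond. The drawn product holds a five-membered ring. C6 carries the methyl group, and N4 carries the trimethylsilylmethyl group on both sides. The formal charges on N4 and C1 are gone in the product.

The step drawn here, read from left to right, is a 1,5-electrocyclisation of a C-vinyl azomethine ylide.

A sceptic wants several things settled now. How high is the saddle point between these two minima? Counted from where, and in which kind of energy? Does the number stay put when the kind of energy changes, or does each new term carry it somewhere else?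

Before any number can mean anything, its terms have to be fixed. Unless something else is named, barriers are counted from the reactant at its lowest located minimum and given in electronic energy, in the gas phase, at ωB97M-V/def2-TZVP//B3LYP-D3(BJ)/def2-SVP. Under that convention the step has to pass a barrier of 11.1 kcal/mol in electronic energy above the reactant at its lowest located minimum at ωB97M-V/def2-TZVP//B3LYP-D3(BJ)/def2-SVP in the gas phase.

What do the vibrations of the two structures do to that figure? The zero-point term is the first to ask about. With the zero-point term included, the calculation arrives at a barrier of 10.8 kcal/mol in electronic energy with zero-point energy above the reactant at its lowest located minimum at ωB97M-V/def2-TZVP//B3LYP-D3(BJ)/def2-SVP in the gas phase. As a second check on this term, at B3LYP-D3(BJ)/def2-SVP in the gas phase, electronic energy with zero-point energy in place of electronic energy moves the barrier, counted from the reactant at its lowest located minimum, by 0.3 kcal/mol: the two values count as about the same.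

Enthalpy is the next kind to examine, and for it the step shows a barrier of 10.3 kcal/mol in enthalpy above the reactant at its lowest located minimum at ωB97M-V/def2-TZVP//B3LYP-D3(BJ)/def2-SVP in the gas phase. For the same term, at B3LYP-D3(BJ)/def2-SVP in the gas phase, enthalpy in place of electronic energy moves the barrier, counted from the reactant at its lowest located minimum, by 0.8 kcal/mol: the two values count as about the same.

The free energy of activation is the Gibbs energy of the saddle point minus that of the reactant, the quantity that enters the rate constant in transition state theory. In the harmonic treatment, the step stands at a barrier of 10.9 kcal/mol in free energy (harmonic, 1 atm) above the reactant at its lowest located minimum at ωB97M-V/def2-TZVP//B3LYP-D3(BJ)/def2-SVP in the gas phase.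

How much hangs on the low modes? Treated after Grimme, they give a barrier of 11.1 kcal/mol in free energy (low modes after Grimme, 1 atm) above the reactant at its lowest located minimum at ωB97M-V/def2-TZVP//B3LYP-D3(BJ)/def2-SVP in the gas phase.

The molar standard state remains to be tried. The harmonic treatment there stands at a barrier of 10.9 kcal/mol in free energy (harmonic, 1 M) above the reactant at its lowest located minimum at ωB97M-V/def2-TZVP//B3LYP-D3(BJ)/def2-SVP in the gas phase. The treatment of low modes after Grimme there arrives at a barrier of 11.1 kcal/mol in free energy (low modes after Grimme, 1 M) above the reactant at its lowest located minimum at ωB97M-V/def2-TZVP//B3LYP-D3(BJ)/def2-SVP in the gas phase.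

Where does the step lead? The path ends with a reaction energy that comes to -38.5 kcal/mol in electronic energy between the minima at the two ends of the path at ωB97M-V/def2-TZVP//B3LYP-D3(BJ)/def2-SVP in the gas phase. The same path ends with a reaction energy that comes to -31.6 kcal/mol in electronic energy between the minima at the two ends of the path at B3LYP-D3(BJ)/def2-SVP in the gas phase.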